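`COC(=O)c1cc[c:4](-[c:6]2[n:5][o:1][c:3](=O)[o:8]2)cc1`

Notes to self. The aryl ring hangs on ring carbon C6 through C4, and the methyl ester group sits para to C4. C6 belongs to a five-membered ring, with N5 and O8 as its neighbours. The other ring atoms are O1 and C3, and C3 carries the exocyclic carbonyl oxygen. The whole step as drawn: `COC(=O)c1cc[c:4](-[c:6]2[n:5][o:1][c:3](=O)[o:8]2)cc1>>COC(=O)c1cc[c:4]([N:5]=[C:6]=[O:8])cc1.O=[C:3]=[O:1]`. As drawn, from left to right, this step is a loss of carbon dioxide from a dioxazolone to an isocyanate (the Lossen type). Reading the two sides against each other, C4-N5 forms; C4-C6, N5-O1 and C3-O8 break. C6-O8 and O1-C3 rise to double bonds. C3 and O1 end up in carbon dioxide, and N5, C6 and O8 end up in the isocyanate on C4.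

The forecaster reasoned that the weak N5-O1 bond would govern the barrier, along with the need for the carbonate fragment and the migrating aryl group to move in concert. The forecaster reasoned that such a ring should survive isolation and come apart only on heating. The forecaster thought that the ester group would slightly slow the aryl migration to nitrogen. The forecaster expected the products to lie below the reactant, with the new double bonds in carbon dioxide and the isocyanate outweighing the loss of an oxygen-rich ring and its weak nitrogen-oxygen bond.

How high is the barrier? Barriers are counted from the reactant at its lowest located minimum; unless something else is named they are given in electronic energy, in the gas phase, at ωB97M-V/def2-TZVP//B3LYP-D3(BJ)/def2-SVP. The calculation gives a barrier in electronic energy above the reactant at its lowest located minimum at ωB97M-V/def2-TZVP//B3LYP-D3(BJ)/def2-SVP in the gas phase that comes to 45.2 kcal/mol. On the height of the saddle point, the blind forecast of 36.0 kcal/mol for the barrier in electronic energy above the reactant at its lowest located minimum at ωB97M-V/def2-TZVP//B3LYP-D3(BJ)/def2-SVP in the gas phase came out 9.2 kcal/mol too low.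

Now the kinds of energy. Including zero-point energy, the saddle point has a barrier in electronic energy with zero-point energy above the reactant at its lowest located minimum at ωB97M-V/def2-TZVP//B3LYP-D3(BJ)/def2-SVP in the gas phase that comes to 41.9 kcal/mol. As an enthalpy, the step shows a barrier in enthalpy above the reactant at its lowest located minimum at ωB97M-V/def2-TZVP//B3LYP-D3(BJ)/def2-SVP in the gas phase that comes to 42.7 kcal/mol. The free energy of activation is the free-energy difference between the saddle point and the reactant, the quantity that enters the rate of the step. The harmonic treatment then gives a barrier in free energy (harmonic, 1 atm) above the reactant at its lowest located minimum at ωB97M-V/def2-TZVP//B3LYP-D3(BJ)/def2-SVP in the gas phase that comes to 40.5 kcal/mol. Low modes handled differently yield a barrier in free energy (low modes after Grimme, 1 atm) above the reactant at its lowest located minimum at ωB97M-V/def2-TZVP//B3LYP-D3(BJ)/def2-SVP in the gas phase that comes to 41.0 kcal/mol. Changing the standard state gives a barrier in free energy (harmonic, 1 M) above the reactant at its lowest located minimum at ωB97M-V/def2-TZVP//B3LYP-D3(BJ)/def2-SVP in the gas phase that comes to 40.5 kcal/mol for the harmonic case and a barrier in free energy (low modes after Grimme, 1 M) above the reactant at its lowest located minimum at ωB97M-V/def2-TZVP//B3LYP-D3(BJ)/def2-SVP in the gas phase that comes to 41.0 kcal/mol for the low-mode case.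

Next comes the level of theory. Keeping the structures of the saddle point and of the minima on both sides as B3LYP-D3(BJ)/def2-SVP gave them, the barrier in electronic energy above the reactant at its lowest located minimum in the gas phase is 42.6 kcal/mol at B3LYP-D3(BJ)/def2-SVP, 42.0 kcal/mol at B3LYP/6-31G(d), 43.3 kcal/mol at ωB97X-D/6-311+G(d,p) and 45.2 kcal/mol at ωB97M-V/def2-TZVP. The geometry's own level is the reference for the next two comparisons. Set against B3LYP-D3(BJ)/def2-SVP, B3LYP/6-31G(d)//B3LYP-D3(BJ)/def2-SVP moves the barrier, counted from the reactant at its lowest located minimum, by 0.6 kcal/mol, which counts as about the same, both in electronic energy in the gas phase. Set against B3LYP-D3(BJ)/def2-SVP, ωB97X-D/6-311+G(d,p)//B3LYP-D3(BJ)/def2-SVP moves the barrier, counted from the reactant at its lowest located minimum, by 0.7 kcal/mol, which counts as about the same, both in electronic energy in the gas phase.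

Solvent models come last. Going from the gas phase to a conductor-like polarizable continuum model of toluene at B3LYP-D3(BJ)/def2-SVP, in electronic energy, moves the barrier, counted from the reactant at its lowest located minimum, by 0.1 kcal/mol, which counts as about the same, and going from the gas phase to the SMD (solvation model based on density) continuum model of toluene at B3LYP-D3(BJ)/def2-SVP, in electronic energy, moves the barrier, counted from the reactant at its lowest located minimum, by 0.1 kcal/mol, which counts as about the same. Going from the gas phase to a conductor-like polarizable continuum model of acetonitrile at B3LYP-D3(BJ)/def2-SVP, in electronic energy, moves the barrier, counted from the reactant at its lowest located minimum, by 0.2 kcal/mol, which counts as about the same, and going from the gas phase to the SMD (solvation model based on density) continuum model of acetonitrile at B3LYP-D3(BJ)/def2-SVP, in electronic energy, moves the barrier, counted from the reactant at its lowest located minimum, by 0.3 kcal/mol, which counts as about the same.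

Now where the step leads. The path ends at a -41.8 kcal/mol reaction energy in electronic energy between the minima at the two ends of the path at ωB97M-V/def2-TZVP//B3LYP-D3(BJ)/def2-SVP in the gas phase. Its geometry level gives a -46.9 kcal/mol reaction energy in electronic energy between the minima at the two ends of the path at B3LYP-D3(BJ)/def2-SVP in the gas phase. Separating the products gives a -39.1 kcal/mol reaction energy in electronic energy between the separate, relaxed molecules of the two sides at ωB97M-V/def2-TZVP//B3LYP-D3(BJ)/def2-SVP in the gas phase. The blind forecast of -45.0 kcal/mol for the reaction energy in electronic energy between the separate, relaxed molecules of the two sides at ωB97M-V/def2-TZVP//B3LYP-D3(BJ)/def2-SVP in the gas phase came out 5.9 kcal/mol too low.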